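How high is the barrier when the two rings of this molecule turn past each other? The molecule in question is this one: `[n:1]1[c:5](-[c:8]2[c:9](N([CH3:7])C)cc(n[cH:4]2)C)[c:2](nc(c1CC)NC(CC)CC)[CH2:6]C`. The moving part is the bond C8-C5, the single link between a pyrazine ring and a pyridine ring. Both geometries and energies were taken from OrbMol v2, a neural network potential. The pyrazine holds N1, C5 and C2 in sequence, and the pyridine holds C4, C8 and C9 in sequence. Away from the link, the pyrazine carries another ethyl group and an amino group with a branched alkyl chain, and the pyridine carries a methyl group. The motion is a biaryl-type turn through the plane. Next to the axis, C2 bears a methylene carbon, N1 is bare, C9 bears a nitrogen substituent and C4 bears a hydrogen. In the flat form C9 lines up with N1, and C4 with C2. A second flat form, C9 beside C2, was left out.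

The forecaster read the molecule as a biaryl with real groups on both rings, the ethyl on C2 and the dimethylamino on C9, lying on opposite sides in the form considered here. That form looked like the easier passage, for it kept those large groups apart. Strain remained on each edge, with H4 pushing into the ethyl group and the dimethylamino group pressing against N1, though N1 offered only an undemanding lone pair. The forecaster pictured the amino group turning further out of its ring and pyramidalising, which pointed a methyl hydrogen such as H7 toward N1 for some electrostatic relief. The ethyl group was pictured rotating its methyl out of the plane and leaving H6 toward H4, while the central bond and ring angles splayed. Those relaxations led the forecaster to call the barrier moderate. For the start, the forecaster pictured the rings clearly tilted yet short of perpendicular, as conjugation and the small N1 side both pulled the tilt away from a right angle.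

Then came the calculation, and it is worth taking the turn one stage at a time, starting with the angle between the rings. The twist about C8-C5 runs from about 65° at the outset to 4° at the top and to about 60° at the finish. The dihedral angle C9-C8-C5-C2 measures 173° at the top. C8-C5 goes from 1.49 Å through 1.50 Å at the top to 1.49 Å, and the angle C4-C8-C5 reads 121° at the top, against 119° at the outset and 118° at the finish. Turn next to the edges where the rings pass each other. At the top, where C9 meets N1, H7···N1 is down to 2.43 Å. On the edge where C4 faces C2, the closest contact at the top is H4···H6 at 1.81 Å. Keep both contacts in view when you build a model. The potential was fitted to ωB97M-V/def2-TZVPD. Now for the energies, which answer the question I opened with. Numbers mean gas-phase electronic energy, counted from the starting minimum. The path crosses a saddle point 14.3 kcal/mol above the start. A single initial conformer lies behind the barrier. The second minimum sits 1.7 kcal/mol above the first. The profile also holds a return barrier of 12.6 kcal/mol. Last, set the forecast beside these values, taking the geometry first and the barrier second. On the twist at the start the forecaster gave 62°, which is about 3° too narrow. On the barrier the forecaster named 8.5 kcal/mol, which is 5.8 kcal/mol too low.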